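The bonds of the formate ester `C#[C:5][C@@H:7](C)[O:1][CH:6]=[O:9]` that have to be made and broken are named here by their atom labels. C5-H6 forms. C6-H6 breaks, C7-C5 breaks and O1-C6 breaks. The whole change reads `C#[C:5][C@@H:7](C)[O:1][CH:6]=[O:9]>>[O+:9]#[C-:6].C[CH:7]=[O:1].C#[CH:5]`. In the reactant, C7 carries a methyl group, a hydrogen, the alkynyl carbon C5 and the ester oxygen O1. O1 is joined to the formyl carbon C6, and C6 bears the hydrogen H6 and the carbonyl oxygen O9. Three fragments leave this skeleton. C6 and O9 stay joined, with C6-O9 rising to a triple bond, and depart as carbon monoxide, `[C-:6]#[O+:9]`. C7 keeps its methyl group, its hydrogen and O1, and C7-O1 rises to a double bond, which gives acetaldehyde, `CC=O`. C5 keeps its triple bond to the terminal carbon and takes up H6, which gives acetylene, `C#C`.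

The atoms involved can be traced round a closed loop: H6 sits on C6, C6 on O1, O1 on C7, C7 on C5, and the new bond joins C5 back to H6. The reacting atoms therefore form a ring of five atoms in the transition state. H6 travels across this ring from the formyl carbon to the alkynyl carbon, and the ring bonds at either side of the C7-O1 unit open.

The drawing leaves several things open. Does the path pass through one stage or through several? Where on the path does the transition state lie, and how do the changing bonds stand there? How high is the barrier? How do the three fragments stand at the product end of the stretch?

For reading the bonds, bond orders are Wiberg bond orders in the IAO basis and charges are IAO charges. For the energies, what follows is electronic energy at B3LYP-D3(BJ)/def2-SVP in the gas phase wherever nothing else is named, with each barrier counted from the minimum at the reactant end of the path.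

On the shape of the profile, the path has a single stage. The place of the top is the next question, and the calculation gives that the transition state lies at 38% of the stretch of the path in which the bonds change. Measured on the bonds themselves, judged by how far the bond changes have come, the transition state is central.

At this point the thing to look at is H6 between its two carbon partners, along with the ring bonds that have to open on C7 and on C6. According to the calculation, at 38% of the stretch of the path in which the bonds change the electronic energy at B3LYP-D3(BJ)/def2-SVP in the gas phase is 65.4 kcal/mol above the minimum at the reactant end of the path, with C5-H6 at 1.22 Å (bond order 0.59), C6-H6 at 1.53 Å (0.32), C7-C5 at 1.97 Å (0.44), O1-C6 at 1.73 Å (0.54).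

The height of the top is the quantity that governs the reaction. On the level of the geometry the calculation gives a barrier of 65.4 kcal/mol in electronic energy above the minimum at the reactant end of the path at B3LYP-D3(BJ)/def2-SVP in the gas phase. On the same geometries, the second level gives a barrier of 68.9 kcal/mol in electronic energy above the minimum at the reactant end of the path at ωB97M-V/def2-TZVP//B3LYP-D3(BJ)/def2-SVP in the gas phase.

Beyond the top the questions concern the product side. What to look at next is the contact that remains between carbon monoxide and the aldehyde oxygen, the distance of acetylene from C7, and the energy of the three fragments lying side by side. The calculation gives that at 98% of the stretch of the path in which the bonds change the electronic energy at B3LYP-D3(BJ)/def2-SVP in the gas phase is 34.9 kcal/mol above the minimum at the reactant end of the path, with C5-H6 at 1.08 Å (bond order 0.87), C6-H6 at 1.93 Å (0.07), C7-C5 at 2.62 Å (0.03), O1-C6 at 2.28 Å (0.09).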